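Notes to self on `O[C:7](O)=[O:3].C[C:9](N)=[O:2]>>C[C:9]1(N)[O:3][C:7](O)(O)[O:2]1`. Start with what sits where. In `O[C:7](O)=[O:3]` the carbon C7 carries two hydroxyl groups and a double bond to O3. In `C[C:9](N)=[O:2]` the carbon C9 carries a methyl group, an amino group and a double bond to O2. The product `C[C:9]1(N)[O:3][C:7](O)(O)[O:2]1` is a ring of four atoms, two carbons and two oxygens in alternation, with all the groups still on their carbons.

Two bonds are made. C9-O3 forms and O2-C7 forms. C9-O2 drops to a single bond, and C7-O3 drops to a single bond. The reacting atoms make up the same ring of four atoms at the transition state.

Next comes what one would expect from the drawing alone. The forecaster reasoned that two double bonds adding across each other in an even way would be electronically unfavourable, so the closure should be uneven. The forecaster thought that the nitrogen lone pair would push electron density onto O2 and would make C9 a poor electrophile. It reasoned that C7 should remain the more accessible electrophilic carbon despite its two hydroxyl groups. The forecaster therefore expected O2 to attack C7 and O3 to swing onto C9 afterward. It pictured this second closure as a separate stage that would run downhill. The transition state was expected roughly midway along the path. The forecaster argued that the small ring and the loss of both carbonyl groups should make the climb costly.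

Conventions for everything below: energies are given in electronic energy at B3LYP-D3(BJ)/def2-SVP in the gas phase, unless something else is named, and a barrier is counted from the complex of the two partners. Also, by bond order is meant the Wiberg bond order in the IAO basis.

Now walk the path from the reactant end. The place to look is close below the top, where both new contacts can be checked side by side: at 52% of the stretch of the path in which the bonds change the electronic energy at B3LYP-D3(BJ)/def2-SVP in the gas phase is 55.1 kcal/mol above the complex of the two partners, with C9-O3 at 1.96 Å (bond order 0.27), O2-C7 at 1.68 Å (0.49). Where is the top itself? The transition state lies at 57% of the stretch of the path in which the bonds change. On its position: the blind forecast that the transition state would be central holds: judged by how far the bond changes have come, the transition state is central.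

How high is it? The calculation gives a 55.5 kcal/mol barrier in electronic energy above the complex of the two partners at B3LYP-D3(BJ)/def2-SVP in the gas phase. On the same geometries the calculation also gives a 51.0 kcal/mol barrier in electronic energy above the complex of the two partners at ωB97M-V/def2-TZVP//B3LYP-D3(BJ)/def2-SVP in the gas phase. On the height: the blind forecast of 42.0 kcal/mol for the barrier in electronic energy above the complex of the two partners at B3LYP-D3(BJ)/def2-SVP in the gas phase came out 13.5 kcal/mol too low.

Past the top, look again at the same two contacts and at the energy: at 75% of the stretch of the path in which the bonds change the electronic energy at B3LYP-D3(BJ)/def2-SVP in the gas phase is 51.5 kcal/mol above the complex of the two partners, with C9-O3 at 1.76 Å (bond order 0.56), O2-C7 at 1.52 Å (0.75).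

Two questions remain: how many stages, and which contact goes when. On the shape of the path: the blind forecast that the path would run in two stages does not hold: the path has a single stage. For the two new bonds taken singly, O2-C7 reaches half of its change at 48% of the stretch of the path in which the bonds change, and C9-O3 reaches half of its change at 64% of that stretch. On the sequence: the blind forecast that O2-C7 would change before C9-O3 along the path has the numbers leaning in its favour: they put O2-C7 ahead, though not by enough on every measure for a firm call.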